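`COC(=O)C[N+:8](=[CH2:5])[O-:6].FC(F)(F)[C:1]#[CH:9]`

The question is which bonds this step makes and changes between its two sides, and how far its reaction energy is corrected. The trifluoromethyl group sits on C1 of the alkyne and a hydrogen on C9, while in the nitrone C5 is a methylene end on N8, which carries the positive formal charge and a methylene group bearing a methyl ester, and O6 carries the negative one: `COC(=O)C[N+:8](=[CH2:5])[O-:6].FC(F)(F)[C:1]#[CH:9]>>COC(=O)C[N:8]1[CH2:5][C:1](C(F)(F)F)=[CH:9][O:6]1`. As drawn, from left to right, this step is a 1,3-dipolar cycloaddition of a nitrone to an alkyne.

On the left stand two separate molecules, the nitrone `[CH2:5]=[N+:8]([O-:6])CC(=O)OC` and the terminal alkyne `[CH:9]#[C:1]C(F)(F)F`, whose triple bond joins C1 and C9. On the right stands one molecule, `COC(=O)C[N:8]1[CH2:5][C:1](C(F)(F)F)=[CH:9][O:6]1`, with a five-membered ring of N8, C5, C1, C9 and O6. Every atom of both reactants stands in the product. Two bonds are new on the product side: C5-C1 joins the methylene end of the nitrone to the carbon bearing the trifluoromethyl group, and O6-C9 joins the nitrone oxygen to the carbon bearing the hydrogen. C5-N8 drops to a single bond. C1-C9 drops to a double bond, which lies inside the ring. N8 and O6 are neutral as drawn on the product side.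

In this class two molecules become one; for both reaction energies the reactant side's energy is taken off the product side's: a difference between the separate, relaxed molecules of the two sides; the level is B3LYP-D3(BJ)/def2-SVP in the gas phase, for geometries and harmonic frequencies too. For this step the calculation gives a reaction energy of -61.8 kcal/mol in electronic energy and of -57.4 kcal/mol with zero-point energy: its correction is +4.4 kcal/mol. Zero-point energy is what vibrations hold even at absolute zero; two molecules end as one, so free motion has turned into further vibrations, and the product side holds more zero-point energy. For the 22,029 computed steps of whatever class in which two molecules become one, the largest with 28 non-hydrogen atoms, the correction has a median of +4.5 kcal/mol, and four in five lie between +3.4 kcal/mol and +5.6 kcal/mol; a step of an unknown class can go by this: add 4.5 kcal/mol to its electronic reaction energy, give or take 1.1 kcal/mol. That count is mostly of cycloadditions, though, and a whole class of any kind can lie outside its margin. Among 424 counted steps of this class the median correction is +3.9 kcal/mol; +3.3 kcal/mol to +4.3 kcal/mol holds four in five; this step's own correction lies over that range. For a further step of the class: add 3.9 kcal/mol to its electronic reaction energy to obtain the one with zero-point energy; margin 0.6 kcal/mol, as far as that range reaches from the median; a margin here is on the correction alone, not on the reaction energy's own accuracy. Worked on this step, the rule by the count of molecules gives -57.3 kcal/mol; computed: -57.4 kcal/mol; 0.1 kcal/mol apart, inside the count's margin of 1.1 kcal/mol. By the class's median, -61.8 kcal/mol plus 3.9 kcal/mol, the estimate for this step is -57.9 kcal/mol: a gap of 0.5 kcal/mol to the computed -57.4 kcal/mol, inside the class's margin of 0.6 kcal/mol; on this step the rule by the count of molecules is the closer of the two; a step beyond the end of the class's range that lies nearer the median can still lie inside the class's margin, which is that range's longer side.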